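`CO[B:5](OC)[C@@H:6]1[CH:3]=[CH:1][CH:4]=[C:8]1C`

B5-C3 has to form and B5-C6 has to break, and the reaction as drawn is `CO[B:5](OC)[C@@H:6]1[CH:3]=[CH:1][CH:4]=[C:8]1C>>CO[B:5](OC)[C@H:3]1[CH:6]=[C:8](C)[CH:4]=[CH:1]1`. As drawn, from left to right, this step is a [1,5]-sigmatropic shift of a boryl group around a cyclopentadiene ring.

The ring has five carbon atoms on both sides of the arrow. On the left, boron is bonded to C6, and the drawn double bonds are C3-C1 and C4-C8. On the right, boron is bonded to C3, and the drawn double bonds are C6-C8 and C1-C4. So C6-C8 rises to a double bond, C1-C4 rises to a double bond, C3-C1 drops to a single bond and C4-C8 drops to a single bond. C3 and C6 are ring neighbours, so B5 passes from one ring carbon to the next. The two methoxy groups stay on B5 and the methyl group stays on C8. C3 and C6 each keep their hydrogen, as do C1 and C4, and C8 holds none. In the reactant, the carbon with the methyl group is bonded to the carbon that holds boron. In the product, C6 stands between those two positions.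

Following this along the path takes an energy, two lengths and two bond orders at each point. What follows is electronic energy at B3LYP-D3(BJ)/def2-SVP in the gas phase, with each barrier counted from the minimum at the reactant end of the path, wherever nothing else is named. The charges are IAO charges and the bond orders are of Wiberg's kind, in the IAO basis. Where do B5-C3 and B5-C6 stand on the climb? In the calculation, 24% of the way along the stretch of the path in which the bonds change, the electronic energy at B3LYP-D3(BJ)/def2-SVP in the gas phase lies 7.6 kcal/mol above the minimum at the reactant end of the path; B5-C3 measures 2.10 Å (bond order 0.17), B5-C6 measures 1.63 Å (0.79).

The path has a saddle point between its two ends. Where does the transition state lie? 45% of the stretch of the path in which the bonds change lies before the transition state. Early or late is judged here by the bond orders: on average the two forming and breaking bonds have come 53% of their way at the transition state (early under 40%, late over 60%), which makes it central; the place on the way, in per cent of the stretch, is a second measure. The path runs in one stage.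

How high is that transition state? The path has a barrier that comes to 14.4 kcal/mol above the minimum at the reactant end of the path, in electronic energy at B3LYP-D3(BJ)/def2-SVP in the gas phase, and beside it stands a barrier that comes to 14.7 kcal/mol above the minimum at the reactant end of the path, in electronic energy at ωB97M-V/def2-TZVP//B3LYP-D3(BJ)/def2-SVP in the gas phase.

Where do B5-C3 and B5-C6 stand on the far side of the transition state? On that side, 74% of the way along the stretch of the path in which the bonds change, the electronic energy at B3LYP-D3(BJ)/def2-SVP in the gas phase lies 7.2 kcal/mol above the minimum at the reactant end of the path; B5-C3 measures 1.62 Å (bond order 0.82), B5-C6 measures 2.18 Å (0.14). From the point at 74% of that stretch the energy has 6.1 kcal/mol yet to fall to the minimum at the product end of the path. The step has a 1.1 kcal/mol reaction energy between the minima at the two ends of the path, in electronic energy at B3LYP-D3(BJ)/def2-SVP in the gas phase.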